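`Br[C:5]#[N+:3][O-:8].CC(=O)O[C:9]1=[CH:2]CCC1`

I start with the bonds. C5-C9 forms. O8-C2 forms. That joins `Br[C:5]#[N+:3][O-:8]` to `CC(=O)O[C:9]1=[CH:2]CCC1` and gives `CC(=O)O[C@@:9]12CCC[C@@H:2]1[O:8][N:3]=[C:5]2Br`. In the drawing, C5-N3 drops to a double bond and C9-C2 drops to a single bond. The reacting atoms C5, N3, O8, C2 and C9 form a ring of five atoms at the transition state. C9 bears the acetoxy group. C5 bears the bromine. One saddle point, then. How high is it? And what do I mean by its height? From which zero do I count, and in which kind of energy? I fix a convention before I quote anything: energies are given in electronic energy at ωB97M-V/def2-TZVP//B3LYP-D3(BJ)/def2-SVP in the gas phase, unless something else is named, and a barrier is counted from the separated molecules.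

In that convention the calculation gives a 10.9 kcal/mol barrier in electronic energy above the separated molecules at ωB97M-V/def2-TZVP//B3LYP-D3(BJ)/def2-SVP in the gas phase. I take this as my reference and change one thing at a time.

The kind of energy comes first. With the vibrational ground level included I get an 11.2 kcal/mol barrier in electronic energy with zero-point energy above the separated molecules at ωB97M-V/def2-TZVP//B3LYP-D3(BJ)/def2-SVP in the gas phase. As for the size of that move, going from electronic energy to electronic energy with zero-point energy at B3LYP-D3(BJ)/def2-SVP in the gas phase moves the barrier, counted from the separated molecules, by 0.3 kcal/mol, which counts as about the same.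

Next is enthalpy. The enthalpy of activation is the difference in enthalpy between the transition state and the chosen starting point, that is, the electronic energy gap corrected for zero-point and thermal contributions. For this step the computed value is a 10.5 kcal/mol barrier in enthalpy above the separated molecules at ωB97M-V/def2-TZVP//B3LYP-D3(BJ)/def2-SVP in the gas phase. On the step from the bare number, going from electronic energy to enthalpy at B3LYP-D3(BJ)/def2-SVP in the gas phase moves the barrier, counted from the separated molecules, by 0.3 kcal/mol, which counts as about the same.

Now free energy. The harmonic treatment yields a 23.6 kcal/mol barrier in free energy (harmonic, 1 atm) above the separated molecules at ωB97M-V/def2-TZVP//B3LYP-D3(BJ)/def2-SVP in the gas phase. Here going from electronic energy to free energy (harmonic, 1 atm) at B3LYP-D3(BJ)/def2-SVP in the gas phase raises the barrier, counted from the separated molecules, by 12.7 kcal/mol.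

What happens if the low modes are handled differently? I find a 23.7 kcal/mol barrier in free energy (low modes after Grimme, 1 atm) above the separated molecules at ωB97M-V/def2-TZVP//B3LYP-D3(BJ)/def2-SVP in the gas phase.

And the standard state? With the same handling of the low modes, the other standard state brings a 21.9 kcal/mol barrier in free energy (low modes after Grimme, 1 M) above the separated molecules at ωB97M-V/def2-TZVP//B3LYP-D3(BJ)/def2-SVP in the gas phase. For the whole move from the bare number, going from electronic energy to free energy (low modes after Grimme, 1 M) at B3LYP-D3(BJ)/def2-SVP in the gas phase raises the barrier, counted from the separated molecules, by 11.0 kcal/mol.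

That settles the kinds. The zero is still open. From where else can I count? Back to the bare energy, the same saddle point then stands as a 15.1 kcal/mol barrier in electronic energy above the complex of the two partners at ωB97M-V/def2-TZVP//B3LYP-D3(BJ)/def2-SVP in the gas phase. In free energy the count from that complex comes out as a 16.4 kcal/mol barrier in free energy (low modes after Grimme, 1 atm) above the complex of the two partners at ωB97M-V/def2-TZVP//B3LYP-D3(BJ)/def2-SVP in the gas phase.

How far apart do the two zeros lie at the level of the geometry? There, counted from the complex of the two partners the barrier in electronic energy at B3LYP-D3(BJ)/def2-SVP in the gas phase is 6.0 kcal/mol higher than counted from the separated molecules. The depth of the complex is no sharp number here: in a double-zeta basis close partners borrow each other's basis functions, and that lowers both the complex and the transition state by a few kcal/mol against the separated molecules.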